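`[H]/N=[CH:1]/[NH:6]N(C)ON`

On the carbon C1 of `[H]/N=[CH:1]/[NH:6]N(C)ON` sit three groups as drawn: the hydrogen H1, an imino nitrogen joined by a double bond and carrying a hydrogen of its own, and the nitrogen N6 joined by a single bond. N6 bears the hydrogen H6 and a second nitrogen. That second nitrogen carries a methyl group and an oxygen, and the oxygen ends the chain in an amino group. The molecule is an open chain with an amidine unit at one end, and H1 and H6 stand on two directly bonded atoms, one a carbon and one a nitrogen. The reaction as drawn is `[H]/N=[CH:1]/[NH:6]N(C)ON>>CN(ON)[N:6]=[C:1]=N.[H][H]`. Its class: steps of two public data sets, computed anew, in which bonds between the same elements form, break and change their order in the same pattern.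

Two bonds break in this step, C1-H1 and N6-H6, and one bond forms, H6-H1, which makes the two hydrogens a molecule of dihydrogen, the other product. N6-C1, a single bond in the reactant, rises to a double bond. At the saddle point the reacting atoms H1, C1, N6 and H6 form a ring of four atoms. The imino nitrogen with its hydrogen, the methyl group, the oxygen and the amino group lie outside the list of changing bonds, and every atom is neutral as drawn on both sides of the reaction. What is new in `CN(ON)[N:6]=[C:1]=N` is a carbodiimide unit: C1 bears no hydrogen and stands between two double bonds, one of them to N6, and N6 bears no hydrogen.

Electronic energies in the gas phase, barriers from the minimum at the reactant end of the path; both levels on geometries from B3LYP-D3(BJ)/def2-SVP. From M06-2X/def2-TZVP to ωB97M-V/def2-TZVP this step's barrier goes from 91.4 kcal/mol to 90.4 kcal/mol: by -1.0 kcal/mol. The class's own record, 52 steps computed alike: a median move of -1.1 kcal/mol, eight of ten from -1.6 kcal/mol to -0.6 kcal/mol: this step lies inside that span. What to allow for on a next step of this class computed alike: 0.5 kcal/mol around the barrier at M06-2X/def2-TZVP with the class's median added, as in eight of ten or more of these steps. On this step itself 91.4 kcal/mol with the median added gives 90.3 kcal/mol, 0.1 kcal/mol from the 90.4 kcal/mol at ωB97M-V/def2-TZVP: within that allowance; taken as it is, the barrier at M06-2X/def2-TZVP misses that at ωB97M-V/def2-TZVP by 1.0 kcal/mol; this step is one of the 52 steps counted.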